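The reactant is a ketone with a five-membered ring. In `CC(C)C[C:1]1=[CH:3][C@@H:7](C)[C:8](=[O:4])[CH2:2]1>>CC(C)C[C:1](/[CH:3]=[CH:7]/C)=[CH2:2].[C-:8]#[O+:4]`, the carbonyl carbon C8 has two ring neighbours: C7, which carries a methyl group and one hydrogen, and C2, a methylene. Next to C7 stands C3, a ring carbon with one hydrogen, double-bonded to C1. C1 carries the isobutyl group and is bonded to C2.

As drawn, from left to right, this step is a cheletropic loss of carbon monoxide from a cyclic ketone to a diene.

Which bonds change? C7-C8 and C2-C8 break, and the carbonyl unit leaves as carbon monoxide. C7-C3 rises to a double bond, C1-C2 rises to a double bond, C8-O4 rises to a triple bond, and C3-C1 drops to a single bond.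

How high is the saddle point on the way there, and what is meant by its height, given that one saddle point can be quoted as several numbers? The level is ωB97M-V/def2-TZVP//B3LYP-D3(BJ)/def2-SVP in the gas phase and the energies are given in electronic energy, unless something else is named; a barrier is counted from the reactant at its lowest located minimum. For this loss of carbon monoxide the calculation arrives at a barrier of 55.2 kcal/mol in electronic energy above the reactant at its lowest located minimum at ωB97M-V/def2-TZVP//B3LYP-D3(BJ)/def2-SVP in the gas phase.

Does that figure stay put when the functional changes and the geometries remain the same? On the geometries optimised at B3LYP-D3(BJ)/def2-SVP, the saddle point's and those of the minima on both sides, the barrier in electronic energy above the reactant at its lowest located minimum in the gas phase comes to 52.5 kcal/mol at B3LYP-D3(BJ)/def2-SVP, 52.8 kcal/mol at M06-2X/def2-TZVP, 55.7 kcal/mol at PBE0-D3(BJ)/def2-TZVP and 55.2 kcal/mol at ωB97M-V/def2-TZVP.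

How far do two of these functionals move the number from the one that produced the geometries? Set against B3LYP-D3(BJ)/def2-SVP, M06-2X/def2-TZVP//B3LYP-D3(BJ)/def2-SVP moves the barrier, counted from the reactant at its lowest located minimum, by 0.4 kcal/mol, which counts as about the same, both in electronic energy in the gas phase. The second comparison comes out like this: set against B3LYP-D3(BJ)/def2-SVP, PBE0-D3(BJ)/def2-TZVP//B3LYP-D3(BJ)/def2-SVP raises the barrier, counted from the reactant at its lowest located minimum, by 3.2 kcal/mol, both in electronic energy in the gas phase.

What does a surrounding medium do to the barrier? The calculation treats two solvents, each with two continuum models. Going from the gas phase to a conductor-like polarizable continuum model of acetonitrile at B3LYP-D3(BJ)/def2-SVP, in electronic energy, raises the barrier, counted from the reactant at its lowest located minimum, by 2.1 kcal/mol. With the second model of that solvent, going from the gas phase to the SMD (solvation model based on density) continuum model of acetonitrile at B3LYP-D3(BJ)/def2-SVP, in electronic energy, raises the barrier, counted from the reactant at its lowest located minimum, by 3.5 kcal/mol. The other solvent receives the same pair of treatments. With the first model, going from the gas phase to a conductor-like polarizable continuum model of toluene at B3LYP-D3(BJ)/def2-SVP, in electronic energy, raises the barrier, counted from the reactant at its lowest located minimum, by 1.2 kcal/mol. With the second, going from the gas phase to the SMD (solvation model based on density) continuum model of toluene at B3LYP-D3(BJ)/def2-SVP, in electronic energy, raises the barrier, counted from the reactant at its lowest located minimum, by 2.6 kcal/mol.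

Where does the step lead, once the diene and carbon monoxide stand apart?

The step has a 29.4 kcal/mol reaction energy in electronic energy between the minima at the two ends of the path at B3LYP-D3(BJ)/def2-SVP in the gas phase.

It has a 25.7 kcal/mol reaction energy in electronic energy between the minima at the two ends of the path at ωB97M-V/def2-TZVP//B3LYP-D3(BJ)/def2-SVP in the gas phase.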